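A: The forecaster saw only this: `[CH:1]([C:3](C)(C)[O:9][c:6]1[cH:2][c:10]([c:5](cc1F)C1=CC[C@]2([C@@H](C1)CC[C@@H]2O)C)F)=[CH2:4]>>[C:10]1(F)[C@@H:2]([CH2:4][CH:1]=[C:3](C)C)[C:6](C(=C[C:5]=1C1C[C@@H]2[C@](C)(CC=1)[C@@H](O)CC2)F)=[O:9]`. The forecaster thought of the ring at once. It reasoned that the ring should give up its benzene character in the product. The forecaster concluded that this loss should cost energy and should hold the barrier up.

B: What does the drawing itself say?

A: The step is a Claisen shift of an allyl aryl ether. As drawn, C4-C2 forms and C3-O9 breaks. In the product O9 is a carbonyl oxygen on C6, C4-C1 has dropped to a single bond, and C1 and C3 share the double bond. C3 carries two methyl groups.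

B: What should those methyl groups do to the barrier?

A: The forecaster reasoned that they should lower it appreciably. It thought they should weaken the carbon-oxygen bond. It also thought they should stabilise the partial positive and radical character on C3 as that bond stretches. The forecaster judged that the trisubstituted double bond between C1 and C3 should help too.

B: And the fluorines on the ring, or the alkenyl group on C5?

A: The forecaster judged their effects to be smaller. It reasoned that the fluorines should withdraw electron density and slightly favour cleavage of the carbon-oxygen bond. It expected the alkenyl group to contribute only a little.

B: What look did it give the transition state?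

A: The forecaster pictured a dissociative saddle point for a tertiary allyl ether. It expected C3-O9 to be strongly stretched there. It expected C4-C2 to be long, because bond breaking should outrun bond making and the ring should resist losing its benzene character.

B: Now the calculation.

A: The source of the coordinates and energies is OrbMol v2 (a neural network potential). Gas-phase electronic energy is meant, counted from the reactant-side minimum. The barrier is that of a single starting conformer.

B: How do the two sides of the step compare?

A: This step carries a 7.9 kcal/mol reaction energy between the two end minima.

B: How large is the barrier?

A: The calculation returns a barrier that comes to 31.8 kcal/mol. The blind forecast of 31.0 kcal/mol for the barrier lay 0.8 kcal/mol too low.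

B: Now the bonds.

A: GFN2-xTB provided the Wiberg bond orders. The drawn pair shows a C4-C2 bond order of 0.32 at the transition state and a C3-O9 bond order of 0.25.

B: And inside the ring?

A: The ring carries a C6-C2 bond order of 1.19, a C2-C10 bond order of 1.25 and a C10-C5 bond order of 1.48. The link from the oxygen to the ring shows an O9-C6 bond order of 1.47.

B: What about the chain of three carbons?

A: That chain has a C1-C3 bond order of 1.40 and a C4-C1 bond order of 1.49.

B: What lengths does the carbon-oxygen bond have?

A: The reactant has C3-O9 measuring 1.46 Å at the reactant end, and the saddle point has C3-O9 of length 2.15 Å at the saddle. The guess of 2.35 Å for C3-O9 came out 0.20 Å too long.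

B: And the new carbon-carbon bond?

A: The product has C4-C2 measuring 1.57 Å at the product end of the path, and the saddle point has a C4-C2 separation of 2.18 Å at the saddle point. The forecast of 2.40 Å for C4-C2 was 0.22 Å too long. The potential approximates ωB97M-V/def2-TZVPD. To agree with DFT on similar steps, the energy of the saddle point was lowered by three tenths of a kcal/mol.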